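A: Seeing `[CH3:1][C:6](=O)/[C:3](N)=[CH:7]/O` beside `[CH3:1][C@H:7](O)[C:3](N)=[C:6]=O`, the forecaster thought at once of an alkyl shift. The methyl carbon C1 leaves the carbonyl carbon C6 and ends on the enol carbon C7, and both of these carbons are attached to C3.

B: Then C1-C6 breaks and C1-C7 forms. What did it make of the passage between?

A: The forecaster reasoned that a methyl group has no lone pair and no pi system to assist its own migration. It pictured C1 bridging over C3 while bonded in part to both termini. The forecaster argued that a saturated carbon could not keep good overlap with both ends at once, and that a cyclic array of this size would be electronically unfavourable for a thermal shift. The barrier was therefore expected to be that of a forbidden alkyl shift.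

B: Did the substituents change its view?

A: The forecaster thought that the amino group and the oxygen atoms would help only a little.

B: And the place of the saddle point?

A: The forecaster reasoned that an energy-raising step would pull the transition state toward the product, but that the demands of the bridge would keep it in the middle. Both bonds to C1 were expected to be stretched beyond an ordinary single bond between carbons, to nearly equal lengths.

B: Now the geometry. What ring do the reacting atoms make?

A: At the transition state C1, C6, C3 and C7 form a ring of four atoms. The optimised saddle point has C1-C7 measuring 2.15 Å at the transition state, against C1-C7 measuring 1.52 Å at the product end of the path. On that new bond, the blind forecast of 2.10 Å for C1-C7 at the transition state was 0.05 Å too short, which counts as a hit.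

B: And the bond that is given up?

A: It starts with C1-C6 measuring 1.52 Å at the reactant end of the path and reaches C1-C6 measuring 2.08 Å at the transition state. The forecast of 2.00 Å for C1-C6 was 0.08 Å too short, which counts as a hit.

B: How far have the bonds come, counted in bond order?

A: A word on the measure: the bond orders are of Wiberg's kind, in the IAO basis and the charges are IAO charges, at B3LYP-D3(BJ)/def2-SVP. The calculation finds a bond order of 0.41 for C1-C7 at the transition state and a bond order of 0.41 for C1-C6. For the pair, on average the two forming and breaking bonds stand at 49% of their change in bond order. As to where the saddle point lies, the blind forecast that the transition state would be central holds: the saddle point is central.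

B: Does the path have any pause in it?

A: Along the path the bonds change in one stage, and the saddle point carries a single imaginary frequency of 675i cm-1.

B: What is the convention for the energies?

A: Throughout, barriers are counted from the minimum at the reactant end of the path; unless something else is named they are given in electronic energy, in the gas phase, at ωB97M-V/def2-TZVP//B3LYP-D3(BJ)/def2-SVP. The product side comes with a reaction energy of 19.9 kcal/mol in electronic energy between the minima at the two ends of the path at ωB97M-V/def2-TZVP//B3LYP-D3(BJ)/def2-SVP in the gas phase.

B: How high is the climb?

A: Two other functionals come before the reference one. One gives a barrier in electronic energy above the minimum at the reactant end of the path at B3LYP-D3(BJ)/def2-SVP in the gas phase that comes to 79.1 kcal/mol. Another gives a barrier in electronic energy above the minimum at the reactant end of the path at M06-2X/def2-TZVP//B3LYP-D3(BJ)/def2-SVP in the gas phase that comes to 81.6 kcal/mol. The reference value is a barrier in electronic energy above the minimum at the reactant end of the path at ωB97M-V/def2-TZVP//B3LYP-D3(BJ)/def2-SVP in the gas phase that comes to 80.9 kcal/mol. Against that number, the blind forecast of 62.0 kcal/mol for the barrier in electronic energy above the minimum at the reactant end of the path at ωB97M-V/def2-TZVP//B3LYP-D3(BJ)/def2-SVP in the gas phase was 18.9 kcal/mol too low.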